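Look at what sits on the reacting atoms in `C/[N+:4]([CH2-:9])=[CH:5]/C.C[C:1](C)=[CH:3]C(F)F>>C[N:4]1[CH2:9][C@H:3](C(F)F)[C:1](C)(C)[C@H:5]1C`. On the left you have a nitrogen, N4, that carries a methyl group and a formal positive charge. One of its neighbours, C9, is a bare methylene end with a formal negative charge. The other neighbour, C5, carries a hydrogen and a methyl group, and N4 is drawn double to it. In the second partner, C1 and C3 are joined by a drawn double bond. C1 carries two methyl groups, and C3 carries a hydrogen and the difluoromethyl group. So the two ends of this alkene differ: both methyl groups stand on one carbon, the fluorinated group on the other.

Now read the right-hand side. Two bonds form, C5-C1 and C9-C3. C5-N4 drops to a single bond. C1-C3 drops to a single bond as well. The product is a ring of five atoms with one nitrogen in it. You can walk around that ring from N4 through C9, C3, C1 and C5 and back to N4. C3 still carries the difluoromethyl group, C1 both methyl groups, and C5 its one methyl group.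

The step drawn here, read from left to right, is a 1,3-dipolar cycloaddition of an azomethine ylide to an alkene.

You need two conventions from here on. By bond order is meant the Wiberg bond order in the IAO basis. And what follows is electronic energy at B3LYP-D3(BJ)/def2-SVP in the gas phase, with each barrier counted from the complex of the two partners, wherever nothing else is named.

Now follow the path, and keep your eye on the pairs C5 and C1, C9 and C3. 1% into the stretch of the path in which the bonds change, the electronic energy at B3LYP-D3(BJ)/def2-SVP in the gas phase stands at 1.9 kcal/mol above the complex of the two partners; C5-C1 is 2.89 Å long (bond order 0.07), C9-C3 is 2.92 Å long (0.06).

Where on the path does the transition state lie? The transition state comes at 36% of the stretch of the path in which the bonds change. And how high is it? At that saddle point you have a 5.1 kcal/mol barrier in electronic energy above the complex of the two partners at B3LYP-D3(BJ)/def2-SVP in the gas phase. Beside it stands a 7.0 kcal/mol barrier in electronic energy above the complex of the two partners at ωB97M-V/def2-TZVP//B3LYP-D3(BJ)/def2-SVP in the gas phase.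

How far have the two new bonds come at that transition state? At the transition state the two forming bonds stand, on average, at 25% of their change in bond order; under 40% counts as early and over 60% as late, so it is early; the per cent of the stretch measures something else, the place on the way. Which of C5-C1 and C9-C3 has come further there? C5-C1 and C9-C3 are about equally far along at the transition state.

Turn again to the same two pairs of carbons, C5 with C1 and C9 with C3. 75% into the stretch of the path in which the bonds change, the electronic energy at B3LYP-D3(BJ)/def2-SVP in the gas phase stands at 15.3 kcal/mol below the complex of the two partners; C5-C1 is 1.95 Å long (bond order 0.75), C9-C3 is 1.98 Å long (0.75). At 75% of that stretch the path is not yet at its end: the energy there lies 43.1 kcal/mol above the minimum at the product end of the path. The calculation gives a reaction energy of -58.4 kcal/mol in electronic energy between the minima at the two ends of the path at B3LYP-D3(BJ)/def2-SVP in the gas phase.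

Do C5-C1 and C9-C3 change together, or one after the other? Along the path C5-C1 and C9-C3 change together. And where along the stretch does each of them reach the midpoint of its change? C5-C1 is half changed at 54% of the stretch of the path in which the bonds change, and C9-C3 is half changed at 56% of that stretch. The path has a single stage. For steps of this kind the more reliable ωB97M-V/def2-TZVP puts the reaction energy about 9 kcal/mol lower than B3LYP-D3(BJ)/def2-SVP does, which would make it about -67 kcal/mol for this step.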